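Frontier orbitals are where I start. Partner A is `[CH2:6]=[N+:8]([O-:5])CC(=O)OC`, which bears O5, C6 and N8, and partner B is `[CH2:1]=[N:3]CC#N`, which bears C1 and N3. Unless something else is named, an energy here is an electronic energy at ωB97M-V/def2-TZVP on geometries from B3LYP-D3(BJ)/def2-SVP in the gas phase and a barrier is counted from the separated molecules. Partner A has the HOMO of partner A at -6.1 eV at B3LYP-D3(BJ)/def2-SVP and the LUMO of partner A at -0.7 eV at B3LYP-D3(BJ)/def2-SVP. Partner B has the HOMO of partner B at -7.7 eV at B3LYP-D3(BJ)/def2-SVP and the LUMO of partner B at -0.9 eV at B3LYP-D3(BJ)/def2-SVP. Which pairing of orbitals is the closer one? The gap from the HOMO of partner A to the LUMO of partner B at B3LYP-D3(BJ)/def2-SVP, 5.1 eV, is smaller than the gap from the HOMO of partner B to the LUMO of partner A at B3LYP-D3(BJ)/def2-SVP, 7.0 eV. I keep that pairing in mind and turn to the drawing.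

The step as drawn is `COC(=O)C[N+:8](=[CH2:6])[O-:5].N#CC[N:3]=[CH2:1]>>COC(=O)C[N:8]1[CH2:6][CH2:1][N:3](CC#N)[O:5]1`. The step drawn here, read from left to right, is a 1,3-dipolar cycloaddition of a nitrone to an imine. This way round is one of two ways in which these two partners could add; calculation alone does not settle which way such partners take in an experiment.

Now I read the structures. Two bonds form: C6-C1 and O5-N3. C6-N8 drops to a single bond. C1-N3 drops to a single bond. The product holds a five-membered ring. N8 carries a methylene bearing the ester group. N3 carries a methylene bearing the cyano group. C6 and C1 are bare methylene ends. That leaves me with open questions. How far has each new bond come at the transition state? Which partner gives up electrons? What does it cost to bend each partner? How high is the climb, and where does the step end?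

I go to the exo transition state, which has a single imaginary frequency of 462i cm-1. The path has a single stage. The forming bonds there have lengths of 1.91 Å for C6-C1 and 2.20 Å for O5-N3 at the transition state. The finished ring has a C6-C1 distance of 1.55 Å at the product end of the path and an O5-N3 distance of 1.53 Å.

Distances alone leave me short of a measure of progress, and I turn to bond orders. The bond orders are of Wiberg's kind, in the IAO basis and the charges are IAO charges, at B3LYP-D3(BJ)/def2-SVP. The calculation finds a C6-C1 bond order of 0.54 at the transition state and an O5-N3 bond order of 0.31. C6-C1 has covered 56% of the way to its product bond order, and O5-N3 has covered 36% of the way to its product bond order. Which new bond has come further? At the transition state, C6-C1 is further along than O5-N3. And the two bonds that lose order? I find a C6-N8 bond order of 1.26 at the transition state and a C1-N3 bond order of 1.46. Where does this place the saddle point on the path? On average the two forming bonds stand at 46% of their change in bond order, and this is a central transition state.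

Next, the electrons. Partner A has given up 0.14 e of charge at the transition state, and partner B has taken up 0.14 e of charge at the transition state. I look at O5, which bears the formal negative charge as drawn. I compare O5 with a charge of -0.52 e at the reactant end of the path with O5 with a charge of -0.38 e at the transition state.

Now the cost of shape. Partner A needs 18.7 kcal/mol of electronic energy to distort partner A into its transition-state shape at B3LYP-D3(BJ)/def2-SVP in the gas phase. Partner B needs 13.0 kcal/mol of electronic energy to distort partner B into its transition-state shape at B3LYP-D3(BJ)/def2-SVP in the gas phase. What do the bent partners get back from each other? Between them stands an electronic interaction energy of -23.5 kcal/mol between the two distorted partners at the transition state at B3LYP-D3(BJ)/def2-SVP in the gas phase.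

Now the height of the step. For the climb I take a barrier that comes to 15.2 kcal/mol in electronic energy above the separated molecules at ωB97M-V/def2-TZVP//B3LYP-D3(BJ)/def2-SVP in the gas phase. And the end of the step? The ring closes with a -5.9 kcal/mol reaction energy in electronic energy between the separate, relaxed molecules of the two sides at ωB97M-V/def2-TZVP//B3LYP-D3(BJ)/def2-SVP in the gas phase.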